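`[H]\[N:8]=[C:1](C)/C(C)=N\[C:6](C)=[CH:9]\[CH3:4]`

Let us start with what sits on the atoms in the drawing. C1 carries a methyl group and a double bond to N8, and N8 bears one hydrogen. The carbon next to C1 also carries a methyl group, and it has a double bond to a second nitrogen. That nitrogen is bonded to C6. C6 has a methyl group of its own and a double bond to C9, and C9 carries C4, a methyl carbon. One of the hydrogens on C4 is H4. We write the step on the board: `[H]\[N:8]=[C:1](C)/C(C)=N\[C:6](C)=[CH:9]\[CH3:4]>>CC1=N[C:6](C)([CH:9]=[CH2:4])[C:1]1(C)[NH2:8]`.

Now we read across the arrow. C1-C6 is a new bond, and it closes a four-membered ring in the product, made of C1, C6, the second nitrogen and the carbon that keeps its double bond to that nitrogen. C4-H4 breaks and N8-H4 forms. C6-C9 drops to a single bond, C4-C9 rises to a double bond, and C1-N8 drops to a single bond. So the product has a vinyl group and a methyl group on C6, and an amino group and a methyl group on C1.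

At the saddle point the reacting atoms form a ring of six atoms: C1, C6, C9, C4, H4 and N8. The calculation locates that saddle point, and the minima on both sides, by optimisation at B3LYP-D3(BJ)/def2-SVP. Every other level is a single point on those geometries. How high is the barrier at the level of the geometry? What do the other levels give for this saddle point? And in which direction, and by how much, does each of them differ from the geometry's own level?

We fix our convention: the level is B3LYP-D3(BJ)/def2-SVP in the gas phase and the energies are given in electronic energy, unless something else is named; a barrier is counted from the minimum at the reactant end of the path. The calculation places the saddle point at a 51.3 kcal/mol barrier in electronic energy above the minimum at the reactant end of the path at B3LYP-D3(BJ)/def2-SVP in the gas phase. Next on the board stands a 54.2 kcal/mol barrier in electronic energy above the minimum at the reactant end of the path at B3LYP/def2-SVP//B3LYP-D3(BJ)/def2-SVP in the gas phase. We write beneath it a 55.7 kcal/mol barrier in electronic energy above the minimum at the reactant end of the path at M06-2X/def2-TZVP//B3LYP-D3(BJ)/def2-SVP in the gas phase. The final line carries a 55.7 kcal/mol barrier in electronic energy above the minimum at the reactant end of the path at ωB97M-V/def2-TZVP//B3LYP-D3(BJ)/def2-SVP in the gas phase.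

Now the two ends of the path. How does the minimum of the product stand against that of the reactant? We begin with a reaction energy in electronic energy between the minima at the two ends of the path at B3LYP-D3(BJ)/def2-SVP in the gas phase that comes to 13.9 kcal/mol. Beside it we put a reaction energy in electronic energy between the minima at the two ends of the path at B3LYP/def2-SVP//B3LYP-D3(BJ)/def2-SVP in the gas phase that comes to 15.1 kcal/mol. Then comes a reaction energy in electronic energy between the minima at the two ends of the path at M06-2X/def2-TZVP//B3LYP-D3(BJ)/def2-SVP in the gas phase that comes to 10.4 kcal/mol. The final entry is a reaction energy in electronic energy between the minima at the two ends of the path at ωB97M-V/def2-TZVP//B3LYP-D3(BJ)/def2-SVP in the gas phase that comes to 8.4 kcal/mol.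

That leaves the differences in the barrier, taken in the same order. We begin with the dispersion term: at B3LYP-D3(BJ)/def2-SVP, in electronic energy, the D3(BJ) dispersion term lowers the barrier, counted from the minimum at the reactant end of the path, by 2.9 kcal/mol. For the next entry, going from B3LYP-D3(BJ)/def2-SVP to M06-2X/def2-TZVP//B3LYP-D3(BJ)/def2-SVP, in electronic energy in the gas phase, raises the barrier, counted from the minimum at the reactant end of the path, by 4.4 kcal/mol. And for the final entry, going from B3LYP-D3(BJ)/def2-SVP to ωB97M-V/def2-TZVP//B3LYP-D3(BJ)/def2-SVP, in electronic energy in the gas phase, raises the barrier, counted from the minimum at the reactant end of the path, by 4.4 kcal/mol.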